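Look at `C=[C:9]([C:3](C)=O)/[C:1](C)=[C:4](\C)N` and at `C=[C:9]=[C:1](C)[C:4](C)(N)[C:3](C)=O`, and put yourself in the place of somebody who has only these two drawings. The forecaster pictured an acetyl group shifting between two carbons of a three-carbon framework. What has to change? C3-C9 breaks and C3-C4 forms. The reacting atoms C3, C9, C1 and C4 make a ring of four atoms at the transition state.

How did the reasoning go on? The forecaster reasoned, mistakenly, that the amino group on C4 would make that carbon nucleophilic; in an enamine the nucleophilic carbon is the β carbon, here C1. From that mistaken premise it reasoned that C4 could push electron density into the carbonyl carbon C3, much as an enamine attacks a ketone, though an enamine really does so through its β carbon. The forecaster thought that C3 could accept this density while its bond to C9 loosened. In the forecaster's view this push and pull should keep the barrier below that of a plain alkyl shift. The forecaster judged that the four-centre arrangement and the loss of conjugation would cost energy all the same. The forecaster expected both changing bonds to be stretched at the transition state, and it expected the forming bond to be the longer of the two. The forecaster expected the transition state to be central.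

Now to the calculation, and you need to know whose numbers these are. Bond orders and charges are ours, at B3LYP-D3(BJ)/def2-SVP on the geometries of the RGD1 data set; the energies are that set's own, at B3LYP-D3/TZVP; the set assigned the saddle point to this reaction with a trained classifier, and it reports no path followed from it at a DFT level. For all that comes next, energies are given in electronic energy at B3LYP-D3/TZVP in the gas phase, unless something else is named, and a barrier is counted from the reactant as the data set optimised it on its own. One more convention: by bond order is meant the Wiberg bond order in the IAO basis, by charge the IAO charge, at B3LYP-D3(BJ)/def2-SVP on the data set's geometries.

What does the geometry of the saddle point look like? The calculation gives 1.79 Å for C3-C4 and 1.79 Å for C3-C9 at the transition state. Set the two side by side: C3-C4 at the transition state, 1.79 Å, and C3-C9, 1.79 Å, are about the same. The calculation also gives a bond order of 0.61 for C3-C4 at the transition state and a bond order of 0.58 for C3-C9. On how far each has come: C3-C4 stands at 66% of its change in bond order, and C3-C9 stands at 40% of its change in bond order. On the pair as a whole: the two forming and breaking bonds have made 53% of their change in bond order on average. The two other bonds of the ring have their numbers too, namely a bond order of 1.32 for C9-C1 and a bond order of 1.08 for C1-C4. And the charges on the three carbons that trade partners? The calculation puts a charge of 0.34 e on C3, a charge of -0.07 e on C9 and a charge of 0.07 e on C4.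

How high is the climb? The calculation gives a barrier in electronic energy at B3LYP-D3/TZVP in the gas phase (above the reactant as the data set optimised it on its own) that comes to 76.4 kcal/mol. For the two sides of the reaction it gives a reaction energy in electronic energy at B3LYP-D3/TZVP in the gas phase (between the molecules of the two sides, each as the data set optimised it on its own) that comes to 17.1 kcal/mol. For the way back you have a 59.3 kcal/mol reverse barrier in electronic energy at B3LYP-D3/TZVP in the gas phase (above the product as the data set optimised it on its own).

Now go through the items one by one. On the forming bond: the blind forecast of 2.15 Å for C3-C4 at the transition state came out 0.36 Å too long. On the breaking bond: the forecast of 2.05 Å for C3-C9 came out 0.26 Å too long. On the position of the transition state: the blind forecast that the transition state would be central holds: the transition state is central. On the barrier: the blind forecast of 34.0 kcal/mol for the barrier in electronic energy at B3LYP-D3/TZVP in the gas phase (above the reactant as the data set optimised it on its own) came out 42.4 kcal/mol too low.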